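Start with the drawing: `[CH3:4][OH:1].CCCC[C:2](C)=[O:5]>>[CH2:4]=[O:1].CCCC[C@H:2](C)[OH:5]`. What sits on the reacting atoms? C4 bears three hydrogens and O1, and H1 sits on O1. C2 bears a methyl group, a butyl chain and O5. As drawn, H4-C2 and H1-O5 form, while H4-C4 and O1-H1 break. C4-O1 rises to a double bond, and C2-O5 drops to a single bond.

As drawn, from left to right, this step is an uncatalysed transfer of two hydrogens from an alcohol to a carbonyl group.

What should such a step cost? The forecaster reasoned that C4 would pass H4 to C2 as a hydride. It reasoned that H1 would move from O1 to O5 in the same concerted motion. The forecaster thought that the saddle point would have to carry its charge separation unaided by any metal or acid. It expected the carbonyl carbon to bend toward a tetrahedral geometry on the way. And on which side should the energy lie? The forecaster judged that the carbonyl left behind would decide the reaction energy. It expected a carbonyl without alkyl groups to be poorly stabilised and the ketone with its two alkyl groups to be well stabilised. The step should therefore run uphill. The forecaster argued that an uphill step would push the barrier above that of a thermoneutral exchange.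

Before any figure can be trusted, its terms must be fixed: unless something else is named, an energy here is an electronic energy at ωB97M-V/def2-TZVP on geometries from B3LYP-D3(BJ)/def2-SVP in the gas phase, and a barrier is counted from the separated molecules. How high is the saddle point, then? The calculation gives a barrier of 33.2 kcal/mol in electronic energy above the separated molecules at ωB97M-V/def2-TZVP//B3LYP-D3(BJ)/def2-SVP in the gas phase. On that height, the blind forecast of 46.0 kcal/mol for the barrier in electronic energy above the separated molecules at ωB97M-V/def2-TZVP//B3LYP-D3(BJ)/def2-SVP in the gas phase came out 12.8 kcal/mol too high.

But is a bare electronic barrier the quantity to quote? Zero-point energy is the first thing to ask about, and it brings a barrier of 30.8 kcal/mol in electronic energy with zero-point energy above the separated molecules at ωB97M-V/def2-TZVP//B3LYP-D3(BJ)/def2-SVP in the gas phase. Next comes a barrier of 29.7 kcal/mol in enthalpy above the separated molecules at ωB97M-V/def2-TZVP//B3LYP-D3(BJ)/def2-SVP in the gas phase. What, though, does a rate depend on? The free energy of activation is the free energy of the saddle point minus that of the starting molecules, and a rate depends on it. Here one finds a barrier of 42.7 kcal/mol in free energy (harmonic, 1 atm) above the separated molecules at ωB97M-V/def2-TZVP//B3LYP-D3(BJ)/def2-SVP in the gas phase. Does the handling of the low modes matter? Their treatment yields a barrier of 43.0 kcal/mol in free energy (low modes after Grimme, 1 atm) above the separated molecules at ωB97M-V/def2-TZVP//B3LYP-D3(BJ)/def2-SVP in the gas phase. The standard state remains open. Harmonic modes then yield a barrier of 40.8 kcal/mol in free energy (harmonic, 1 M) above the separated molecules at ωB97M-V/def2-TZVP//B3LYP-D3(BJ)/def2-SVP in the gas phase. The low-mode treatment yields a barrier of 41.1 kcal/mol in free energy (low modes after Grimme, 1 M) above the separated molecules at ωB97M-V/def2-TZVP//B3LYP-D3(BJ)/def2-SVP in the gas phase.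

How far does the method itself count, on unchanged geometries? On the geometries optimised at B3LYP-D3(BJ)/def2-SVP, the saddle point's and those of the minima on both sides, the barrier in electronic energy above the separated molecules in the gas phase comes to 24.4 kcal/mol at B3LYP-D3(BJ)/def2-SVP, 27.9 kcal/mol at B3LYP-D3(BJ)/6-31G(d), 32.1 kcal/mol at ωB97X-D/def2-TZVP and 33.2 kcal/mol at ωB97M-V/def2-TZVP. Taken one at a time, in electronic energy in the gas phase, the change from B3LYP-D3(BJ)/def2-SVP to B3LYP-D3(BJ)/6-31G(d)//B3LYP-D3(BJ)/def2-SVP raises the barrier, counted from the separated molecules, by 3.5 kcal/mol. Likewise, in electronic energy in the gas phase, the change from B3LYP-D3(BJ)/def2-SVP to ωB97X-D/def2-TZVP//B3LYP-D3(BJ)/def2-SVP raises the barrier, counted from the separated molecules, by 7.7 kcal/mol.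

What does a surrounding continuum do to the saddle point? Going from the gas phase to a conductor-like polarizable continuum model of acetonitrile at B3LYP-D3(BJ)/def2-SVP, in electronic energy, raises the barrier, counted from the separated molecules, by 2.3 kcal/mol, and going from the gas phase to the SMD (solvation model based on density) continuum model of acetonitrile at B3LYP-D3(BJ)/def2-SVP, in electronic energy, raises the barrier, counted from the separated molecules, by 1.4 kcal/mol. Next, going from the gas phase to a conductor-like polarizable continuum model of toluene at B3LYP-D3(BJ)/def2-SVP, in electronic energy, raises the barrier, counted from the separated molecules, by 1.3 kcal/mol, and going from the gas phase to the SMD (solvation model based on density) continuum model of toluene at B3LYP-D3(BJ)/def2-SVP, in electronic energy, moves the barrier, counted from the separated molecules, by 0.9 kcal/mol, which counts as about the same.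

Where does the step lead? The path shows a reaction energy in electronic energy between the minima at the two ends of the path at B3LYP-D3(BJ)/def2-SVP in the gas phase that comes to 11.7 kcal/mol. Its ends have a reaction energy in electronic energy between the minima at the two ends of the path at ωB97M-V/def2-TZVP//B3LYP-D3(BJ)/def2-SVP in the gas phase that comes to 10.5 kcal/mol. The two sides have a reaction energy in electronic energy between the separate, relaxed molecules of the two sides at ωB97M-V/def2-TZVP//B3LYP-D3(BJ)/def2-SVP in the gas phase that comes to 10.1 kcal/mol. The blind forecast of 11.0 kcal/mol for the reaction energy in electronic energy between the separate, relaxed molecules of the two sides at ωB97M-V/def2-TZVP//B3LYP-D3(BJ)/def2-SVP in the gas phase came out 0.9 kcal/mol too high, which counts as a hit.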